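`CC(C)(C)[C@@:3]1(F)[CH:8]=[CH:5][C:1]1=O`

Read off the drawing, C3 carries a fluorine and a tert-butyl group, and its ring neighbour C1 is the carbonyl carbon: `CC(C)(C)[C@@:3]1(F)[CH:8]=[CH:5][C:1]1=O>>CC(C)(C)/[C:3](F)=[CH:8]\[CH:5]=[C:1]=O`. The step drawn here, read from left to right, is an electrocyclic ring opening of a cyclobutenone to a vinylketene. The reactant is a four-membered ring of C1, C3, C8 and C5, with a double bond between C5 and C8. C5 and C8 each carry one hydrogen. C3 is a stereocentre as drawn, with four different groups on it. The product is an open chain ending in the ketene unit made up of C5, C1 and the oxygen. One bond breaks: C1-C3 is lost. C1-C5 rises to a double bond. C8-C3 rises to a double bond, and C5-C8 drops to a single bond. In the product C3 is a doubly bonded carbon bearing the fluorine and the tert-butyl group, and it is no longer a stereocentre. As drawn, the tert-butyl group and C5 stand on the same side of the C8-C3 double bond, and the fluorine stands on the opposite side from C5. The geometries are those optimised in the gas phase, and a solvent model enters by single-point energies on them; every barrier here is an electronic energy at B3LYP-D3(BJ)/def2-SVP; each barrier stands above the reactant at its lowest located minimum. In the gas phase this step's barrier is 26.4 kcal/mol; in a conductor-like polarizable continuum model of toluene it is 27.3 kcal/mol; that makes a shift of +0.9 kcal/mol. Among the steps counted for the class, 919 in all, the same change of medium shifts the barrier by +0.8 kcal/mol in the median, and by +0.3 kcal/mol to +1.1 kcal/mol in eight of ten; this step, itself counted, lies within that span. When a further step of the class is taken up, the estimate of the barrier in the conductor-like model of toluene is the value in the gas phase plus 0.8 kcal/mol; the margin that goes with the estimate is 0.5 kcal/mol (so far does the span reach from its median); the margin speaks of the shift alone and leaves open whether the continuum model is right; more than half of the median shift is margin here (0.5 kcal/mol of 0.8 kcal/mol): the direction carries to a further step, the size much less so. This step's barrier by the rule is 26.4 kcal/mol plus 0.8 kcal/mol, which is 27.2 kcal/mol; the calculation in the conductor-like model of toluene gives 27.3 kcal/mol; the gap, 0.1 kcal/mol, lies inside the margin; had nothing been added, 0.9 kcal/mol would lie between the two.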